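`CC[B:4](CC)[CH2:9][C:1](c1cccnc1)=[O:2]`

Boron B4 carries two ethyl groups, and its third bond goes to the methylene carbon C9. C9 has two hydrogens and is joined to the carbonyl carbon C1. Besides C9 and O2, C1 bears a six-membered pyridine ring, attached through a ring carbon that stands one carbon away from the ring nitrogen. O2 is the carbonyl oxygen and has no other neighbour. B4, C9, C1 and O2 are the four reacting atoms, labelled in the reaction as drawn: `CC[B:4](CC)[CH2:9][C:1](c1cccnc1)=[O:2]>>CC[B:4](CC)[O:2][C:1](c1cccnc1)=[CH2:9]`. The step drawn here, read from left to right, is a 1,3-shift of boron from carbon to oxygen in an alpha-boryl ketone.

At boron, B4-O2 forms and B4-C9 breaks. Within the chain, C9-C1 rises to a double bond and C1-O2 drops to a single bond. In the product, `[CH2:9]=[C:1]([O:2][B:4](CC)CC)c1cccnc1`, B4 is bonded to O2 in place of C9, O2 is the link between B4 and C1, and C9 is the methylene end of the new carbon-carbon double bond.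

Both barriers start from the reactant at its lowest located minimum; B3LYP-D3(BJ)/def2-SVP, gas phase, is the level of geometries, harmonic frequencies and energies alike; in this class one molecule passes through the saddle point. To the electronic barrier is added the change in zero-point energy, the energy that a molecule's vibrations keep even at absolute zero. The electronic barrier of this step, 8.7 kcal/mol, becomes 8.5 kcal/mol with zero-point energy: the correction amounts to -0.2 kcal/mol. The corrections of 88 counted steps of the class have a median of -1.4 kcal/mol; four fifths lie from -2.0 kcal/mol to -0.1 kcal/mol; the step told here lies inside that range. Expect a further step's barrier with zero-point energy to be its electronic barrier less 1.4 kcal/mol, with a margin of 1.3 kcal/mol, as in at least four of five counted steps of the class. What the median correction gives here, 7.3 kcal/mol, misses the computed 8.5 kcal/mol by 1.2 kcal/mol: inside the margin.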